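As drawn in `FC(F)(F)c1ccc([C:9]([CH:8]=[C:5]=[O:2])=[O:6])cc1.[CH2:4]=[O:7]>>FC(F)(F)c1ccc([C:9]2=[CH:8][C:5](=[O:2])[O:7][CH2:4][O:6]2)cc1`, C9 carries a benzene ring with a trifluoromethyl group in the para position, C8 carries one hydrogen, C5 is bonded to C8 and O2 alone, and C4 carries two hydrogens.

As drawn, from left to right, this step is a [4+2] cycloaddition of an alpha-oxoketene with a carbonyl compound to a 1,3-dioxin-4-one.

What are the two molecules? One is a ketene that also holds a ketone: C8 is doubly bonded to C5, C5 is doubly bonded to O2, C9 is doubly bonded to O6, and a single bond joins C9 to C8. The other is formaldehyde, with its one double bond between C4 and O7.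

Which atoms react? In the ketene, the chain of four atoms O6, C9, C8 and C5 takes part, with O6 and C5 as its two ends. In formaldehyde, both heavy atoms take part, C4 and O7.

Which bonds are new? Two bonds form. O6-C4 forms at one end of the chain, joining the ketone oxygen to the formaldehyde carbon. C5-O7 forms at the other end, joining the ketene carbon to the formaldehyde oxygen.

What happens to the bonds already there? O6-C9 drops to a single bond, C4-O7 drops to a single bond, and C8-C5 drops to a single bond. C9-C8 rises to a double bond.

What does the product hold that the reactants lack? It holds a six-membered ring with two ring oxygens, O6 and O7, both bonded to C4. C5 now bears O7 in the ring and O2 outside it, and C9 keeps its benzene ring.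

Gas phase, electronic energies, barriers from the complex of the two partners; the geometries come from B3LYP-D3(BJ)/def2-SVP. The two molecules first bind to a complex that lies 3.3 kcal/mol below them at B3LYP/def2-SVP; from the separated molecules the saddle point stands at 2.0 kcal/mol: the barriers here count from the complex, where the climb starts. The depth of the complex is no sharp number here: in a double-zeta basis close partners borrow each other's basis functions, and that lowers both the complex and the transition state by a few kcal/mol against the separated molecules.

The barrier of this step: 5.3 kcal/mol at B3LYP/def2-SVP; 4.5 kcal/mol at B3LYP-D3(BJ)/def2-SVP; the move, -0.8 kcal/mol. The 248 steps of its class computed alike show -0.7 kcal/mol in the median for that change, eight of ten between -1.7 kcal/mol and +1.4 kcal/mol: this step lies inside that span. In eight of ten or more of these steps the class's median, added to the barrier at B3LYP/def2-SVP, gave the barrier at B3LYP-D3(BJ)/def2-SVP to within 2.1 kcal/mol: on a next step of the class computed alike allow for that much. This step's own sum, 4.6 kcal/mol, misses its barrier at B3LYP-D3(BJ)/def2-SVP by 0.1 kcal/mol: within the allowance; without the median added the miss is 0.8 kcal/mol; this step is itself among the 248 steps counted.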